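The methoxy member: `Cc1cccc([C:6]#[N+:7][S-:8])c1.CO[CH:9]=[CH2:3]>>CO[C@H:9]1[C:6](c2cccc(C)c2)=[N:7][S:8][CH2:3]1`

The methyl member: `Cc1cccc([C:6]#[N+:7][S-:8])c1.C[CH:9]=[CH2:3]>>Cc1cccc([C:6]2=[N:7][S:8][CH2:3][C@H:9]2C)c1`

Each of the two reactions drawn here, read from left to right, is a 1,3-dipolar cycloaddition of a nitrile sulfide to an alkene.

Same in both: the nitrile sulfide. C6 is triple-bonded to N7, N7 carries the formal plus charge, S8 on N7 carries the formal minus charge, and C6 holds a benzene ring with a methyl group meta to it. That ring methyl is there in both members and is not the group being varied. Also the same: the partner is a terminal alkene, with C9 double-bonded to the methylene carbon C3. In both reactions two bonds form, C6-C9 and S8-C3, and no bond breaks as drawn. C9-C3 drops to a single bond. C6-N7 is triple in the reactant and double in the product. The one thing changed is the group on C9: the methoxy member has a methoxy group there, attached through its oxygen, and the methyl member has a methyl group. The group sits directly on an atom that gains a bond; C3, the other alkene carbon, carries hydrogens alone. Each product is a neutral five-membered ring of C6, N7, S8, C3 and C9, with the aryl ring on C6 and the varied group still on C9.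

One set of geometries, from the gas phase, serves both media; both members' barriers are counted from the separated molecules; all barriers here are electronic energies from one level, B3LYP-D3(BJ)/def2-SVP; no lower barrier is named where the two lie within 1.0 kcal/mol. In the gas phase one finds a barrier of 8.4 kcal/mol for the methoxy member and of 6.5 kcal/mol for the methyl member; the gap is 1.9 kcal/mol, and the lower barrier is the methyl member's. For the methoxy member the barrier in a conductor-like polarizable continuum model of acetonitrile is 11.8 kcal/mol, for the methyl member it is 8.9 kcal/mol, a gap of 2.9 kcal/mol with the methyl member as the lower. Between the gas phase and the conductor-like model of acetonitrile the two barriers move by +3.4 kcal/mol (the methoxy member) and +2.4 kcal/mol (the methyl member); the gap between the two, counted as the methyl member's barrier less the methoxy member's, changes from -1.9 kcal/mol to -2.9 kcal/mol, by 1.0 kcal/mol. For the 522 pairs counted in this class, which 364 reactions make up, a gap moves by 0.6 kcal/mol in the median where a barrier moves by 2.9 kcal/mol (sizes alone), and by 1.2 kcal/mol or less in eight pairs of ten; among the 284 pairs with a called gap in the gas phase the order is the same in the conductor-like model of acetonitrile for 235, the other way round for 1 and too close to call for 48; this pair is one of those counted. Turning to a further pair of the class, take the gap in the gas phase as the estimate of the gap in the conductor-like model of acetonitrile, usually to within 1.2 kcal/mol; the barriers themselves move at least twice as far: 2.9 kcal/mol in the median against 0.6 kcal/mol; these numbers leave aside how near the continuum model comes to the truth. Worked on this pair: a move of 1.0 kcal/mol, within the allowance of 1.2 kcal/mol; the pair's order holds: the methyl member has the lower barrier in the gas phase and in the conductor-like model of acetonitrile.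

How often such an estimate holds was counted on some computed cases of the class; for further cases it may hold less often.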